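Put yourself in the seat of a forecaster who has the drawn structures, the list of changing bonds and nothing else. What could be seen? The reactant is `C=[C:6]([C:8](N)=O)[CH2:9][O:4]O`. C6 is an alkene carbon that carries two groups: the amide carbon C8 and the methylene carbon C9, and C9 holds the hydroperoxy oxygen O4. On the other side stand two molecules, `C=[C:6]=[CH2:9]` and `N[C:8](=O)[O:4]O`. Between the two pictures C8-O4 forms, C8-C6 breaks and C9-O4 breaks, while C9-C6 rises to a double bond. The four reacting atoms C6, C8, O4 and C9 make up a ring of four atoms at the transition state. What could not be seen? Any energy, any length at the saddle point, any bond order.

How did the reasoning go? The forecaster reasoned that no hydrogen could carry the change. It reasoned that two strong sigma bonds would have to be given up inside a four-membered arrangement with poor overlap, and that this should make the barrier very high. The forecaster thought a few things could ease the step: C8 might accept a lone pair of O4, the amino group might support acylium-like character on C8, and the allylic C9-O4 bond should stretch fairly easily. Even so, the forecaster expected a barrier typical of four-centre steps.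

And the geometry? The forecaster pictured the carbamoyl group sitting between C6 and O4. It expected C8-C6 to be substantially stretched beyond a single bond, and it expected the new C8-O4 contact to be still well above its final length. The forecaster argued that heavy bond breaking and a three-carbon fragment approaching linearity should make the transition state look like the products.

Bond orders (Wiberg, IAO basis) and IAO charges are ours, at B3LYP-D3(BJ)/def2-SVP on the geometries of the RGD1 data set. The saddle point and the energies are that set's own: electronic energies at B3LYP-D3/TZVP in the gas phase, each side as the set optimised it, each molecule on its own. The set assigned the saddle point to this reaction with a trained classifier, and it reports no path followed from it at a DFT level.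

Begin with the ring itself. For the new bond, the optimised saddle point has C8-O4 at 1.65 Å at the transition state, and the forecast of 1.90 Å for C8-O4 is 0.25 Å longer than the calculated value. Now look at the bond that the amide carbon gives up. Here you find C8-C6 at 1.91 Å. The forecast of 2.00 Å for C8-C6 is 0.09 Å longer than the calculated value and counts as a hit. The third bond of the ring, the one between the methylene carbon and the oxygen, appears as C9-O4 at 1.99 Å.

How far has each bond come in bond order? On the forming bond, C8-O4 has made 58% of its change in bond order. For the two breaking bonds, C8-C6 has made 53% of its change in bond order, and C9-O4 has made 62% of its change in bond order. The allene bond in the making shows a C9-C6 bond order of 1.40. Over the set, the three forming and breaking bonds have made 58% of their change in bond order on average, and the analysis assigns a synchronicity of 0.96 at the transition state. Where does that place the saddle point between the two sides? The blind forecast that the transition state would be late does not hold: the transition state is central.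

Now you are ready for the energies. Going from the reactant to the two products, the calculation finds a reaction energy that comes to 22.4 kcal/mol. For the way back there is a 54.2 kcal/mol reverse barrier above the separate products. How high is the forward climb? The computed result is a 76.6 kcal/mol barrier above the reactant, and the blind forecast of 88.0 kcal/mol for the barrier lies 11.4 kcal/mol over the calculated value.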